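The bonds at stake in `C[CH:1](C)[CH:8]=O.N/[CH:7]=[CH:5]\N>>C[CH:1](C)[C@@H:7](N)[C@@H:5](N)[CH:8]=O` are C1-C7 and C8-C5, which have to be made, and C1-C8, which has to be broken. Its class: steps of two public data sets, computed anew, in which bonds between the same elements form, break and change their order in the same pattern. Isobutyraldehyde, `C[CH:1](C)[CH:8]=O`, brings C1 and C8. C8 is the aldehyde carbon: it bears one hydrogen and the doubly bonded oxygen, and its single bond to C1 is the bond that has to go. C1 carries two methyl groups and one hydrogen. The partner, `N/[CH:7]=[CH:5]\N`, is a diaminoethene: C5 and C7 are joined by a double bond, each bears one hydrogen and one amino group, and as drawn the two amino groups stand on the same side of that double bond. The molecule is symmetric as drawn, so C5 and C7 differ by their labels alone. Among the reacting atoms, C1 bears no heteroatom, C8 bears oxygen, and C5 and C7 each bear nitrogen. No atom in either molecule carries a formal charge.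

Two bonds form and one breaks in this step, and all of them join carbon to carbon. C1 parts from C8 and bonds to C7, C8 bonds to C5, and C5-C7 drops to a single bond. No hydrogen moves, and the oxygen and both nitrogen atoms stay on the carbons that bear them as drawn. At the saddle point the reacting atoms form a ring of four atoms: C1, C8, C5 and C7. The product, `C[CH:1](C)[C@@H:7](N)[C@@H:5](N)[CH:8]=O`, is an open chain in which the former alkene carbons stand between C1 and the aldehyde carbon C8, with C5 and C7 drawn as stereocentres.

Barriers from the separated molecules, in electronic energy, in the gas phase, on geometries optimised at B3LYP-D3(BJ)/def2-SVP. At B3LYP/def2-SVP this step's barrier is 51.1 kcal/mol, at B3LYP-D3(BJ)/def2-SVP 42.8 kcal/mol: a move by -8.3 kcal/mol. That move has a median of -7.1 kcal/mol in its class (189 steps computed alike) and runs from -8.6 kcal/mol to -5.6 kcal/mol in eight of ten: this step lies inside that span. A next step of this class computed alike: its barrier at B3LYP/def2-SVP plus the class's median, give or take 1.5 kcal/mol, is what to expect at B3LYP-D3(BJ)/def2-SVP: it held in eight of ten or more of these steps. This step's own sum, 44.0 kcal/mol, misses its barrier at B3LYP-D3(BJ)/def2-SVP by 1.2 kcal/mol: within the allowance; without the median added the miss is 8.3 kcal/mol; this step is itself among the 189 steps counted.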